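The forecaster could see the drawn reaction and the bonds that change; it could see no energy, no length and no bond order of the calculation. The drawing, then: `C/[C:7](=[CH:8]/[C:5](C(F)(F)F)=[O:2])[O:9][C:4](=O)c1ccco1>>C[C:7](/[CH:8]=[C:5](/C(F)(F)F)[O:2][C:4](=O)c1ccco1)=[O:9]`. As drawn, from left to right, this step is a 1,5-shift of an acyl group between the two oxygens of an enol ester of a 1,3-dicarbonyl compound.

Take it atom by atom before asking anything harder. C4 is the acyl carbon: it carries the furan ring and a carbonyl oxygen, and on the left it is bound to O9. O9 sits on C7, which also bears the methyl group. C7 is joined by a double bond to C8, and C8 is joined to C5. C5 bears the trifluoromethyl group and O2, its carbonyl oxygen. On the right O2-C4 forms and O9-C4 breaks, so the acyl group has moved from O9 to O2 across the chain C7, C8, C5. The drawing also demands changes along that chain: C7-O9 rises to a double bond, O2-C5 drops to a single bond, C8-C7 drops to a single bond and C5-C8 rises to a double bond.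

What can a drawing alone say about the cost and the shape of this move? The forecaster reasoned that the shift would be concerted. It expected the pi bonding along the chain to need thorough reorganisation, and it judged the barrier from that demand. The forecaster reasoned that the transfer would be nearly thermoneutral and slightly exothermic. It reasoned that bond forming and bond breaking would be of the same type at the same carbon, so it expected a nearly symmetric transition state. It expected the two carbon-oxygen distances there to lie close together, with the forming bond to O2 a little longer than the breaking bond to O9. The forecaster argued that the oxygen on the trifluoromethyl-bearing carbon should be the poorer nucleophile. The forecaster concluded that the transition state would stand centrally between reactant and product.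

Is there one saddle point between the two ends, or does something sit between them? The path has a single stage, and the saddle point carries a single imaginary frequency of 386i cm-1.

Which distances does that saddle point have? Start with the bond that leaves. The calculation has O9-C4 at 1.38 Å at the reactant end of the path, then O9-C4 at 1.77 Å at the transition state. The forecast of 1.92 Å for O9-C4 came out 0.15 Å too long, which counts as a hit. Now the bond that arrives. The optimised structure on the right has O2-C4 at 1.39 Å at the product end of the path, and the saddle point has O2-C4 at 1.77 Å at the transition state. The forecast of 1.98 Å for O2-C4 came out 0.21 Å too long. And side by side? O2-C4 at the transition state, 1.77 Å, and O9-C4, 1.77 Å, are about the same.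

How much bonding remains at that point? Charges are IAO charges and bond orders are Wiberg bond orders in the IAO basis, at B3LYP-D3(BJ)/def2-SVP. The calculation assigns a bond order of 0.45 for O2-C4 at the transition state and a bond order of 0.44 for O9-C4. The carbon-carbon links of the chain have a bond order of 1.41 for C5-C8 and a bond order of 1.29 for C8-C7. The two bonds from the chain to oxygen have a bond order of 1.45 for C7-O9 and a bond order of 1.41 for O2-C5.

How far along the road from one end to the other does that place the two bonds being exchanged? O2-C4 stands at 47% of its change in bond order, and O9-C4 stands at 55% of its change in bond order. On average the two forming and breaking bonds stand at 51% of their change in bond order. How is the motion at the saddle point shared? O2-C4 makes up 49% of the stretching of the two forming and breaking bonds in the imaginary mode, and O9-C4 makes up 51% of the stretching of the two forming and breaking bonds in the imaginary mode. Along the path O9-C4 and O2-C4 change together. The blind forecast that the transition state would be central holds: this is a central transition state.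

Has charge moved on the atoms of the exchange? On C4 the calculation reports a charge of 0.51 e on C4 at the reactant end of the path, next to a charge of 0.53 e on C4 at the transition state. O9 shows a charge of -0.31 e on O9 at the reactant end of the path, beside a charge of -0.37 e on O9 at the transition state. O2 shows a charge of -0.38 e on O2 at the reactant end of the path, beside a charge of -0.37 e on O2 at the transition state.

What remains is the energy. Its terms come first: energies are given in free energy (harmonic, 1 atm) at ωB97M-V/def2-TZVP//B3LYP-D3(BJ)/def2-SVP in the gas phase, unless something else is named, and a barrier is counted from the reactant at its lowest located minimum. Do the two ends differ? Between reactant and product stands a reaction energy in free energy (harmonic, 1 atm) between the separate, relaxed molecules of the two sides at ωB97M-V/def2-TZVP//B3LYP-D3(BJ)/def2-SVP in the gas phase that comes to 0.3 kcal/mol. How high is the pass between them, and how much does the figure depend on the method? Keeping the structures of the saddle point and of the minima on both sides as B3LYP-D3(BJ)/def2-SVP gave them, the barrier in free energy (harmonic, 1 atm) above the reactant at its lowest located minimum in the gas phase is 16.3 kcal/mol at B3LYP-D3(BJ)/def2-SVP, 16.3 kcal/mol at B3LYP/6-31G(d), 20.6 kcal/mol at M06-2X/6-311+G(d,p), 19.5 kcal/mol at ωB97X-D/def2-TZVP and 18.4 kcal/mol at ωB97M-V/def2-TZVP. The blind forecast of 30.0 kcal/mol for the barrier in free energy (harmonic, 1 atm) above the reactant at its lowest located minimum at ωB97M-V/def2-TZVP//B3LYP-D3(BJ)/def2-SVP in the gas phase came out 11.6 kcal/mol too high.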